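What exactly is "the barrier" of this step, when one saddle point seems to carry several numbers?

Look first at what is drawn: `CC[C@@H:3](C(=O)OC)[CH2:8][O:7][C:2](SC)=[S:1]>>CC[C:3](C(=O)OC)=[CH2:8].CS[C:2](=[O:7])[SH:1]`. C3 carries H3, an ethyl group and the ester group. Its neighbour C8 is a methylene end bonded to O7, and O7 sits on C2, which bears the thiocarbonyl sulfur S1 and a methylthio group.

As drawn, from left to right, this step is a Chugaev elimination.

In this step the H3-S1 bond forms, while the H3-C3 bond and the C8-O7 bond break. C3-C8 rises to a double bond, O7-C2 rises to a double bond, and C2-S1 drops to a single bond. The reacting atoms form a ring of six atoms at the transition state.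

From these structures the forecaster reasoned that a strong carbon-oxygen bond and a carbon-hydrogen bond both had to be stretched before the new bonds paid back. It also expected the ester group to make H3 more acidic and to conjugate with the new double bond, lowering the barrier somewhat. The forecaster thought that the same group would disfavour positive character at C3 and cancel part of that gain. The forecaster reasoned that a thiocarbonyl becoming a carbonyl and an alkene conjugated with the ester would pay for the lost carbon-oxygen bond and the weaker sulfur-hydrogen bond. The balance should then come out mildly downhill.

What follows is electronic energy at ωB97M-V/def2-TZVP on geometries from B3LYP-D3(BJ)/def2-SVP in the gas phase, with each barrier counted from the reactant at its lowest located minimum, wherever nothing else is named.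

In the calculation, the step has a barrier of 40.8 kcal/mol above the reactant at its lowest located minimum, in electronic energy at ωB97M-V/def2-TZVP//B3LYP-D3(BJ)/def2-SVP in the gas phase. The blind forecast of 34.0 kcal/mol for the barrier in electronic energy above the reactant at its lowest located minimum at ωB97M-V/def2-TZVP//B3LYP-D3(BJ)/def2-SVP in the gas phase proved 6.8 kcal/mol too low.

Now ask where the count starts. The minimum at the reactant end of the path is a starting point of its own, and from there the step has a barrier of 41.2 kcal/mol above the minimum at the reactant end of the path, in electronic energy at ωB97M-V/def2-TZVP//B3LYP-D3(BJ)/def2-SVP in the gas phase.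

Next, keep the structures and change the level: one set of structures, the saddle point and the minima on both sides as optimised at B3LYP-D3(BJ)/def2-SVP, gives a barrier in electronic energy above the reactant at its lowest located minimum in the gas phase of 35.7 kcal/mol at B3LYP-D3(BJ)/def2-SVP, 33.8 kcal/mol at B3LYP-D3(BJ)/def2-TZVP, 42.0 kcal/mol at M06-2X/6-311+G(d,p), 38.6 kcal/mol at ωB97X-D/6-311+G(d,p) and 40.8 kcal/mol at ωB97M-V/def2-TZVP. Starting from the level of the geometries, in electronic energy in the gas phase, the change from B3LYP-D3(BJ)/def2-SVP to B3LYP-D3(BJ)/def2-TZVP//B3LYP-D3(BJ)/def2-SVP lowers the barrier, counted from the reactant at its lowest located minimum, by 1.9 kcal/mol. Then, in electronic energy in the gas phase, the change from B3LYP-D3(BJ)/def2-SVP to M06-2X/6-311+G(d,p)//B3LYP-D3(BJ)/def2-SVP raises the barrier, counted from the reactant at its lowest located minimum, by 6.3 kcal/mol, and in electronic energy in the gas phase, the change from B3LYP-D3(BJ)/def2-SVP to ωB97X-D/6-311+G(d,p)//B3LYP-D3(BJ)/def2-SVP raises the barrier, counted from the reactant at its lowest located minimum, by 2.9 kcal/mol.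

Last comes the medium: at B3LYP-D3(BJ)/def2-SVP, in electronic energy, a conductor-like polarizable continuum model of acetonitrile in place of the gas phase moves the barrier, counted from the reactant at its lowest located minimum, by 0.7 kcal/mol: the two values count as about the same, and at B3LYP-D3(BJ)/def2-SVP, in electronic energy, the SMD (solvation model based on density) continuum model of acetonitrile in place of the gas phase moves the barrier, counted from the reactant at its lowest located minimum, by 0.4 kcal/mol: the two values count as about the same. Then, at B3LYP-D3(BJ)/def2-SVP, in electronic energy, a conductor-like polarizable continuum model of toluene in place of the gas phase moves the barrier, counted from the reactant at its lowest located minimum, by 0.4 kcal/mol: the two values count as about the same, and at B3LYP-D3(BJ)/def2-SVP, in electronic energy, the SMD (solvation model based on density) continuum model of toluene in place of the gas phase moves the barrier, counted from the reactant at its lowest located minimum, by 0.2 kcal/mol: the two values count as about the same.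

That leaves where the step leads. The path ends with a reaction energy that comes to 4.6 kcal/mol between the minima at the two ends of the path, in electronic energy at ωB97M-V/def2-TZVP//B3LYP-D3(BJ)/def2-SVP in the gas phase. Another level gives a reaction energy that comes to 2.4 kcal/mol between the minima at the two ends of the path, in electronic energy at B3LYP-D3(BJ)/def2-SVP in the gas phase. The calculation also gives a reaction energy that comes to 10.0 kcal/mol between the separate, relaxed molecules of the two sides, in electronic energy at ωB97M-V/def2-TZVP//B3LYP-D3(BJ)/def2-SVP in the gas phase. The blind forecast of -4.0 kcal/mol for the reaction energy in electronic energy between the separate, relaxed molecules of the two sides at ωB97M-V/def2-TZVP//B3LYP-D3(BJ)/def2-SVP in the gas phase proved 14.0 kcal/mol too low.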